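Question: how high is the barrier for the joining of `[H]/N=C/C=O` and `CC=O` to `[H]/N=C/C1OC(C)O1`, and by how much does the number move when the level of theory is changed?

Answer. Start with the groups around the reacting atoms, as labelled in `[H]/N=C/[CH:1]=[O:9].C[CH:6]=[O:2]>>[H]/N=C/[CH:1]1[O:9][CH:6](C)[O:2]1`. C1 is an aldehyde carbon, double-bonded to O9, and it carries one hydrogen and the carbon of an imine group. C6 is the aldehyde carbon of the other molecule, double-bonded to O2, and it carries one hydrogen and a methyl group. In the product each carbon is joined to both oxygens, so a ring closes from two carbonyl groups set head to tail. C1-O2 forms and C6-O9 forms. C1-O9 drops to a single bond, and C6-O2 drops to a single bond as well. At the saddle point the reacting atoms C1, O9, C6 and O2 form a ring of four atoms.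

How much energy must the two molecules take up to reach that saddle point? A convention comes before any number: barriers are counted from the separated molecules; unless something else is named they are given in electronic energy, in the gas phase, at B3LYP-D3(BJ)/def2-SVP. The geometry's own level yields a barrier of 39.5 kcal/mol in electronic energy above the separated molecules at B3LYP-D3(BJ)/def2-SVP in the gas phase.

What remains of this value when the dispersion term is taken out, on the same optimised structures? The single points then yield a barrier of 42.6 kcal/mol in electronic energy above the separated molecules at B3LYP/def2-SVP//B3LYP-D3(BJ)/def2-SVP in the gas phase. Put as a difference, at B3LYP-D3(BJ)/def2-SVP, in electronic energy, the D3(BJ) dispersion term lowers the barrier, counted from the separated molecules, by 3.0 kcal/mol.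

What does the last level make of these structures? Its single points show a barrier of 38.3 kcal/mol in electronic energy above the separated molecules at ωB97M-V/def2-TZVP//B3LYP-D3(BJ)/def2-SVP in the gas phase. For this saddle point, set against B3LYP-D3(BJ)/def2-SVP, ωB97M-V/def2-TZVP//B3LYP-D3(BJ)/def2-SVP lowers the barrier, counted from the separated molecules, by 1.2 kcal/mol, both in electronic energy in the gas phase.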